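Which bonds must be made and broken in `C#[C:4][C:9](=O)[NH:1][C:2](C)=O>>C#[C:4][C:2](C)=O.O=[C:9]=[NH:1]`? C2-C4 forms, C9-C4 breaks and N1-C2 breaks. A class here gathers steps in which the same bonds change; in this step a carbon-carbon bond forms, a carbon-carbon bond breaks, a carbon-nitrogen bond breaks and a carbon-nitrogen single bond becomes a double bond; its fellow members are steps that start from one molecule, from two public data sets, recomputed here. Membership goes by the changing bonds and by which of them share an atom, not by what else the molecule bears; the largest member has 10 non-hydrogen atoms.

What do you start from? One open-chain molecule, with a nitrogen, N1, that carries a hydrogen and stands between two carbonyl carbons. C9 is one of them: it bears its oxygen, N1 and C4. C2 is the other: it bears its oxygen, N1 and a methyl group. And C4? It is an alkyne carbon, joined by a triple bond to a terminal carbon with its hydrogen, and its single bond runs to C9. What lies between C2 and C4 in the chain? You find C9 and N1 there, and at the saddle point the reacting atoms C2, C4, C9 and N1 form a ring of four atoms. What do you end with? Two molecules. In the alkynyl ketone `C#[C:4][C:2](C)=O`, C2 now bears C4, its oxygen and the methyl group. In isocyanic acid, `[NH:1]=[C:9]=O`, N1-C9 rises to a double bond; C9 now has two neighbours, N1 and its oxygen, and N1 has two, C9 and its hydrogen.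

Barriers from the minimum at the reactant end of the path, in electronic energy, in the gas phase, on geometries optimised at B3LYP-D3(BJ)/def2-SVP. This step's barrier reads 68.7 kcal/mol at B3LYP/def2-SVP and 68.1 kcal/mol at B3LYP-D3(BJ)/def2-SVP, a move by -0.6 kcal/mol. In its class, 162 steps computed alike, the same change comes to -0.6 kcal/mol in the median and to between -1.7 kcal/mol and +0.2 kcal/mol in eight of ten: this step lies inside that span. A median move of -0.6 kcal/mol is less than the scatter around it: the allowance counts for more than the median; take the barrier at B3LYP/def2-SVP of a next step computed alike and add the median of its class; the barrier at B3LYP-D3(BJ)/def2-SVP should lie within 1.1 kcal/mol of that: the sum lay that near in eight of ten or more of the steps counted. On this step itself the barrier at B3LYP/def2-SVP lies 0.6 kcal/mol from the one at B3LYP-D3(BJ)/def2-SVP; the median added brings it to 68.1 kcal/mol, 0.0 kcal/mol away: within the allowance. This step is itself among the 162 steps counted.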